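How high is the barrier for this ring to open, and what does the transition state look like?

Let us begin where a forecaster began, with nothing but the drawing: `CC(C)(C)O[C:4]1=[CH:2][C:1](=O)[C:7]1(C)C>>CC(C)(C)O[C:4]([CH:2]=[C:1]=O)=[C:7](C)C`. The forecaster thought at once that everything would hang on one single bond in the small ring.

Read the left-hand structure with me, atom by atom. The ring has four atoms: C1, C2, C4 and C7. C1 carries the carbonyl oxygen, C4 carries the tert-butoxy group, and C7 carries two methyl groups. C2 bears one hydrogen, and the ring double bond joins C2 and C4. On the right-hand side the ring is gone. C1-C7 breaks. C1-C2 rises to a double bond, C4-C7 rises to a double bond, and C2-C4 drops to a single bond. On that side C1 has double bonds to C2 and to its oxygen. The step drawn here, read from left to right, is an electrocyclic ring opening of a cyclobutenone to a vinylketene.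

Now follow the forecaster's argument. The forecaster reasoned that no new bond would form here, so the barrier would be the cost of stretching C1-C7 set against the payback from opening the ring and building the conjugated vinylketene. The forecaster expected the tert-butoxy group on C4 to help, with its lone pair spreading into the growing conjugated system. It reasoned that the two methyl groups on C7 should help as well, by supporting the alkene carbon as the bond loosens. The forecaster judged that both effects would lower the barrier modestly, measured against an unsubstituted ring. The forecaster argued that the open product would be not much more stable than the ring. It concluded that the transition state should lie roughly midway along the path. The forecaster pictured C1-C7 at the saddle as stretched part of the way toward its nonbonded distance in the open ketene. These thoughts would yield three guesses: a barrier, a length for C1-C7 and a position for the transition state. Keep those three items in mind; each gets its answer in turn.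

Now let us open the calculation. Energies are given in electronic energy at ωB97M-V/def2-TZVP//B3LYP-D3(BJ)/def2-SVP in the gas phase, unless something else is named, and a barrier is counted from the minimum at the reactant end of the path. The path runs in one stage.

Take your first question, the height of the climb. For that height, the barrier in electronic energy above the minimum at the reactant end of the path in the gas phase, always with the saddle point and the minima on both sides as optimised at B3LYP-D3(BJ)/def2-SVP, comes to 27.4 kcal/mol at B3LYP-D3(BJ)/def2-SVP, 31.2 kcal/mol at M06-2X/6-311+G(d,p), 30.8 kcal/mol at M06-2X/def2-TZVP, 29.5 kcal/mol at PBE0-D3(BJ)/def2-TZVP and 31.7 kcal/mol at ωB97M-V/def2-TZVP. The blind forecast of 27.0 kcal/mol for the barrier in electronic energy above the minimum at the reactant end of the path at ωB97M-V/def2-TZVP//B3LYP-D3(BJ)/def2-SVP in the gas phase was 4.7 kcal/mol too low.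

A short look at two solvents comes next. Going from the gas phase to a conductor-like polarizable continuum model of toluene at B3LYP-D3(BJ)/def2-SVP, in electronic energy, raises the barrier, counted from the reactant at its lowest located minimum, by 1.5 kcal/mol. Going from the gas phase to a conductor-like polarizable continuum model of acetonitrile at B3LYP-D3(BJ)/def2-SVP, in electronic energy, raises the barrier, counted from the reactant at its lowest located minimum, by 2.7 kcal/mol. The opening itself comes with a 9.1 kcal/mol reaction energy in electronic energy between the minima at the two ends of the path at ωB97M-V/def2-TZVP//B3LYP-D3(BJ)/def2-SVP in the gas phase. At this level the open product lies above the ring, higher in energy than the forecaster had guessed.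

Your second question concerns the transition state, and the place to begin is the bond that breaks. The optimised structures have C1-C7 at 1.58 Å at the reactant end of the path and C1-C7 at 2.16 Å at the transition state. The forecast of 2.15 Å for C1-C7 was 0.01 Å too short, which counts as a hit.

Lengths alone give only part of the look of the saddle point, so we add two further measures. By bond order is meant the Wiberg bond order in the IAO basis, by charge the IAO charge, at B3LYP-D3(BJ)/def2-SVP. Start with the carbonyl carbon, where the calculation assigns a charge of 0.36 e on C1 at the reactant end of the path and a charge of 0.39 e on C1 at the transition state. The other end of the breaking bond shows a charge of -0.01 e on C7 at the reactant end of the path and a charge of -0.07 e on C7 at the transition state.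

Now take the four bonds of the step one at a time. The bond that breaks has a C1-C7 bond order of 0.36. The other three show a C1-C2 bond order of 1.41, a C4-C7 bond order of 1.28 and a C2-C4 bond order of 1.24. Measured along its own course, C1-C7 has covered 62% of the way to its product bond order. The blind forecast that the transition state would be central does not hold: this is a late transition state.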